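The bonds to be made and broken in `C[C:9]([CH3:3])=[C:4](C)/[CH:8]=[N:7]/c1ccccc1>>C[C:9](=[CH2:3])/[C:4](C)=[CH:8]\[NH:7]c1ccccc1` are H3-N7, which forms, and H3-C3, which breaks. As drawn, from left to right, this step is a [1,5] sigmatropic shift of hydrogen from a methyl group, cis to the imine carbon and facing the lone pair of nitrogen, to the nitrogen of a 1-azadiene, giving a dienamine. The reactant is an open-chain azadiene. C9 carries two methyl groups, the one numbered C3 and an unlabelled one, and is doubly bonded to C4. C4 carries a methyl group of its own and is joined by a single bond to C8. C8 bears one hydrogen and is doubly bonded to N7, and N7 carries a phenyl group. H3 is one of the three hydrogens of the methyl group at C3. Along the chain between C3 and N7, the drawn bonds change in turn: C3-C9 rises to a double bond, C9-C4 drops to a single bond, C4-C8 rises to a double bond, and C8-N7 drops to a single bond. In the product, C3 is a methylene end and N7 bears the former H3 beside its phenyl group, as the nitrogen of a new N-H bond. Counted from the reactant at its lowest located minimum: electronic energies, gas phase, geometries from B3LYP-D3(BJ)/def2-SVP throughout. +4.4 kcal/mol: by so much this step's barrier moves from B3LYP-D3(BJ)/def2-SVP, 23.6 kcal/mol, to ωB97M-V/def2-TZVP, 28.0 kcal/mol. The median move among 193 steps of its class computed alike is +4.1 kcal/mol; the middle eight tenths reach from +3.4 kcal/mol to +4.7 kcal/mol: this step lies inside that span. To estimate the barrier at ωB97M-V/def2-TZVP of a next step computed alike, take its barrier at B3LYP-D3(BJ)/def2-SVP, add the median of the class and keep 0.7 kcal/mol as allowance; eight of ten or more of the counted steps lay inside. Before anything is added, this step's two barriers stand 4.4 kcal/mol apart; the sum with the median, 27.7 kcal/mol, is 0.3 kcal/mol off, within the allowance. This step is itself among the 193 steps counted.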